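The groups on the reacting atoms can be read straight from the drawing: `C/[N:7]=[CH:1]/[O:4][c:3]1ccc(-c2ccccc2)cn1>>C[N:7]([CH:1]=[O:4])[c:3]1ccc(-c2ccccc2)cn1`. As drawn, from left to right, this step is a Chapman rearrangement. In the reactant, N7 carries a methyl group and is double-bonded to C1. C1 holds one hydrogen and is single-bonded to O4. O4 links C1 to C3, a carbon of a pyridine ring. One neighbour of C3 in that ring is the ring nitrogen, and the other is a ring carbon bearing a hydrogen. A phenyl group sits on the ring carbon para to C3. The pyridine ring has six atoms, five carbons and one nitrogen. From C3 the chain runs through O4 and C1 to N7, three bonds in all. One molecule goes in, one comes out, and both are drawn neutral. Between the two sides, C3 changes partner: C3-O4 breaks, and the new bond C3-N7 forms. O4-C1 rises to a double bond. C1-N7 drops to a single bond. The product is a formamide, with C1 as its formyl carbon and O4 as its carbonyl oxygen. N7 now has three single bonds, to the methyl group, to C1 and to C3. The pyridine ring hangs from that nitrogen through C3, and O4 has no bond to the ring.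

Every barrier here is an electronic energy at B3LYP-D3(BJ)/def2-SVP; nothing was optimised in a solvent model: the gas-phase geometries are kept, and the energy in such a model is computed on them as they are; as its zero a barrier has the reactant at its lowest located minimum. For this step the calculation gives a barrier of 39.9 kcal/mol in the gas phase and of 37.5 kcal/mol in a conductor-like polarizable continuum model of acetonitrile, a shift of -2.4 kcal/mol with the change of medium. Among the steps counted for the class, 151 in all, eight of ten shifts lie from -3.5 kcal/mol to -1.1 kcal/mol, around a median of -2.1 kcal/mol; this step is one of the counted; it lies within that span. Should a further step of the class come up, to get the barrier in the conductor-like model of acetonitrile, take 2.1 kcal/mol off the one in the gas phase; the margin on that is 1.4 kcal/mol, the span's greatest distance from the median; the margin is as wide as the shift scatters in the class and says nothing of a model's accuracy; the margin of this class is larger than half of its median shift (1.4 kcal/mol against 2.1 kcal/mol): in eight of ten counted steps the barrier shifts the same way, by -3.5 kcal/mol at one end and -1.1 kcal/mol at the other. Carried out on this step, the rule gives 39.9 kcal/mol less 2.1 kcal/mol, that is 37.8 kcal/mol; in the conductor-like model of acetonitrile the calculation finds 37.5 kcal/mol; the gap, 0.3 kcal/mol, lies inside the margin; with nothing taken off the gap would be 2.4 kcal/mol.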